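The 1,3-dioxolan-2-yl member: `CC(=O)[CH:9]=[N+:2]=[N-:8].C1COC([C:7]#[N:5])O1>>CC(=O)[C@H:9]1[N:2]=[N:8][N:5]=[C:7]1C1OCCO1`. The oxazol-2-yl member: `CC(=O)[CH:9]=[N+:2]=[N-:8].c1coc([C:7]#[N:5])n1>>CC(=O)[C@@H:9]1[N:2]=[N:8][N:5]=[C:7]1c1ncco1`.

Taken from left to right as drawn, the one reaction is a 1,3-dipolar cycloaddition of a diazo compound to a cyano group and so is the other.

One group separates the two members: the substituent on C7 is a 1,3-dioxolan-2-yl group in the 1,3-dioxolan-2-yl member and an oxazol-2-yl group in the oxazol-2-yl member. The 1,3-dioxolan-2-yl group is a saturated five-membered ring, attached to C7 through its carbon between two oxygen atoms; the oxazol-2-yl group is a five-membered ring with two double bonds, attached through its carbon between oxygen and nitrogen. The left-hand side of each reaction holds two separate molecules: the diazo compound, with an acetyl group on C9, a positive charge on N2 and a negative charge on N8, and the cyano compound, with its triple bond C7-N5. The right-hand side holds one molecule, a five-membered ring of C9, N2, N8, N5 and C7 that carries no formal charges. Its new bonds are C9-C7 and N8-N5. No bond between two atoms is gone: C9-N2 drops to a single bond, and C7-N5 drops from a triple to a double bond. The changed group stands directly on C7, an atom whose bonds change: at the carbon end of the cyano group on the left-hand side, and on the ring atom between C9 and N5 on the right-hand side.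

Neither the kind of energy nor the level changes: each number is an electronic reaction energy at B3LYP-D3(BJ)/def2-SVP; two reaction energies within 1.0 kcal/mol of each other are too close to call; otherwise the more negative one is named as the lower; both reaction energies are defined alike: the difference between the separate, relaxed molecules of the two sides, with the left-hand side subtracted; in the solvent model no structure is relaxed again: reactants and products stand as optimised in the gas phase. The 1,3-dioxolan-2-yl member's reaction energy in the gas phase amounts to -10.7 kcal/mol, the oxazol-2-yl member's to -8.9 kcal/mol: the 1,3-dioxolan-2-yl member is lower in reaction energy by 1.8 kcal/mol. In a conductor-like polarizable continuum model of acetonitrile, -7.6 kcal/mol is computed as the reaction energy of the 1,3-dioxolan-2-yl member, -9.0 kcal/mol as that of the oxazol-2-yl member, so that the oxazol-2-yl member lies 1.4 kcal/mol lower. On paper, the oxazol-2-yl member's reaction forwards and the 1,3-dioxolan-2-yl member's backwards add up to an exchange, whose energy is the oxazol-2-yl member's reaction energy less the 1,3-dioxolan-2-yl member's. The shifts from the gas phase to the conductor-like model of acetonitrile are +3.1 kcal/mol (the 1,3-dioxolan-2-yl member) and -0.1 kcal/mol (the oxazol-2-yl member); the difference was +1.8 kcal/mol and becomes -1.4 kcal/mol: a change of 3.2 kcal/mol. Within the class (47 counted pairs from 39 reactions), a reaction energy shifts by 1.5 kcal/mol in the median, a difference by 1.0 kcal/mol (sizes only); eight in ten differences change by 2.3 kcal/mol at most; for the 38 pairs that can be ranked in the gas phase, the ranking in the conductor-like model of acetonitrile is the same in 26, reversed in 1 and too close to call in 11; this pair is part of that count. If a further pair from the class is to be judged, estimate the difference in the conductor-like model of acetonitrile by the one in the gas phase; eight times out of ten the two lie within 2.3 kcal/mol; of the 38 ranked pairs the ranking survives in 26; single reaction energies are shifted more, but less than twice as much: 1.5 kcal/mol against 1.0 kcal/mol in the median; whether the continuum model is right in itself, these counts do not say. This pair: a change of 3.2 kcal/mol in the difference, outside the 2.3 kcal/mol that covers eight pairs in ten; the ranking is reversed: the 1,3-dioxolan-2-yl member lies lower in the gas phase, the oxazol-2-yl member in the conductor-like model of acetonitrile.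

How often such an estimate holds was counted on some computed cases of the class; for further cases it may hold less often.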